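Look first at what sits on the reacting atoms. You have two molecules on the board. One is `Br[C:8]#[N+:3][O-:6]`: bromine on C8, C8 joined to N3, and N3 joined to the oxygen O6, with the formal positive charge on N3 and the formal negative charge on O6. The other is `CO[C:9]1=[CH:5]CCCC1=O`, a six-membered ring with one double bond, between C9 and C5. What hangs on those two carbons? C9 carries the methoxy group and is bonded to the ketone carbon of the ring. C5 carries one hydrogen and a ring methylene.

Which bonds have to form? The dipole offers two ends, C8 and O6, and the double bond offers two ends, C9 and C5. That leaves you two ways of pairing them. Path 1 is `Br[C:8]#[N+:3][O-:6].CO[C:9]1=[CH:5]CCCC1=O>>CO[C@:9]12C(=O)CCC[C@H:5]1[O:6][N:3]=[C:8]2Br`: C8-C9 forms and O6-C5 forms. Path 2 is `Br[C:8]#[N+:3][O-:6].CO[C:9]1=[CH:5]CCCC1=O>>CO[C@@:9]12C(=O)CCC[C@@H:5]1[C:8](Br)=[N:3][O:6]2`: C8-C5 forms and O6-C9 forms. On either path the bromine stays on C8, the triple bond between C8 and N3 drops to a double bond, the double bond between C9 and C5 drops to a single bond, and the reacting atoms form a ring of five atoms at the transition state. Same atoms, different partners: the methoxy-bearing C9 ends up bonded to C8 on path 1 and to O6 on path 2.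

What would you expect from the structures alone? The forecaster reasoned that the methoxy group would raise the occupied level of the alkene and put its largest amplitude on the remote carbon C5. It reasoned that C8 would be the more electrophilic end of the dipole, and that the strongest bonding interaction should therefore join C8 to C5. The forecaster thought that the brominated C8 should go to the open carbon C5, and that the small oxygen O6 should bond to C9, the carbon that would become quaternary. The forecaster expected that both arguments would point the same way, and that path 2 would have the lower barrier. It also guessed a definite size for the gap between the two barriers.

What follows is electronic energy at ωB97M-V/def2-TZVP on geometries from B3LYP-D3(BJ)/def2-SVP in the gas phase wherever nothing else is named, with each barrier counted from the separated molecules. On the two barriers, the blind forecast that path 2 would have the lower barrier holds: the barrier in electronic energy above the separated molecules at ωB97M-V/def2-TZVP//B3LYP-D3(BJ)/def2-SVP in the gas phase on path 2, 7.5 kcal/mol, is lower than that on path 1, 12.2 kcal/mol. The blind forecast of 3.5 kcal/mol for the gap by which path 2 would lie below the other, both barriers taken in electronic energy above the separated molecules at ωB97M-V/def2-TZVP//B3LYP-D3(BJ)/def2-SVP in the gas phase, came out 1.2 kcal/mol too small, which counts as a hit.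

Now the transition states themselves. The bond orders are of Wiberg's kind, in the IAO basis and the charges are IAO charges, at B3LYP-D3(BJ)/def2-SVP. How far have the new bonds come on path 1? C8-C9 has covered 27% of the way to its product bond order at the transition state of path 1, and O6-C5 has covered 27% of the way to its product bond order. Now the other pairing, path 2. C8-C5 has covered 23% of the way to its product bond order at the transition state of path 2, and O6-C9 has covered 10% of the way to its product bond order. Where do these structures stand between reactants and products? The transition state is early in both paths.

Set the two saddle points side by side: the barrier in electronic energy above the separated molecules at ωB97M-V/def2-TZVP//B3LYP-D3(BJ)/def2-SVP in the gas phase of path 1 lies 4.7 kcal/mol above that of path 2. Path 2 is favoured over path 1, of the paths computed.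

What do you see if you go through the two transition states atom by atom? Begin with the carbon that carries the bromine: the charge on C8 at the transition state of path 2, -0.13 e, and that at the transition state of path 1, -0.14 e, are about the same. The oxygen end of the dipole shows a charge of -0.32 e on O6 at the transition state of path 1, beside a charge of -0.34 e on O6 at the transition state of path 2. The methoxy-bearing carbon shows a charge of 0.14 e on C9 at the transition state of path 1, beside a charge of 0.17 e on C9 at the transition state of path 2. The carbon with the hydrogen shows a charge of -0.12 e on C5 at the transition state of path 1, beside a charge of -0.16 e on C5 at the transition state of path 2.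

What about the two products, each relaxed on its own? The reaction energy in electronic energy between the separate, relaxed molecules of the two sides at ωB97M-V/def2-TZVP//B3LYP-D3(BJ)/def2-SVP in the gas phase on path 1, -48.8 kcal/mol, is higher than that on path 2, -58.5 kcal/mol.

And the barriers from the geometry calculation itself? The barrier in electronic energy above the separated molecules at B3LYP-D3(BJ)/def2-SVP in the gas phase on path 2, 0.4 kcal/mol, is lower than that on path 1, 7.0 kcal/mol.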